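`[H]/N=[CH:3]\[O:1]N.N[CH:5]=[O:8]`

When `[H]/N=[CH:3]\[O:1]N` and `N[CH:5]=O` react, which bonds change, and how high is the barrier?

Let us take the bonds and name them by their atoms. Two channels are on the table, and in both of them C3-O1 breaks and O1-C5 forms. In the first reactant, C3 holds O1, and O1 carries a nitrogen. In the second reactant, C5 carries H5, a nitrogen and a doubly bonded oxygen, which is labelled O8 in channel 2. What C3 receives in place of O1 is where the two channels part.

Channel 1 as drawn is `[H]/N=[CH:3]\[O:1]N.N[CH:5]=O>>N=[CH2:3].N[O:1][C:5](N)=O`. In this channel C3-H5 forms and C5-H5 breaks. In its products the former H5 sits on C3 and O1 sits on C5, and there are two molecules, `C=N` and `NOC(N)=O`.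

Channel 2 as drawn is `[H]/N=[CH:3]\[O:1]N.N[CH:5]=[O:8]>>[H]/N=[CH:3]\[O:8][CH:5](N)[O:1]N`. In this channel C3-O8 forms and C5-O8 drops to a single bond. Its product is one molecule, `[H]/N=[CH:3]\[O:8][CH:5](N)[O:1]N`, in which O8 bridges C3 and C5 and O1 stands on C5.

In each channel the reacting atoms at the saddle point form a ring of four atoms: C3, O1, C5 and H5 in channel 1, and C3, O1, C5 and O8 in channel 2. That leaves three things open. What do the changing bonds look like at each saddle point? How high is each barrier? And what differs between the two saddle points?

Take channel 1. All four bonds of its ring are changing bonds. The optimised structure has lengths of 1.36 Å for C3-H5 and 1.78 Å for O1-C5 and 1.32 Å for C5-H5 and 1.97 Å for C3-O1 at the transition state of channel 1.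

Turn now to channel 2. The saddle point there has lengths of 1.83 Å for O1-C5 and 1.81 Å for C3-O8 and 1.93 Å for C3-O1 at the transition state of channel 2.

Now the height of each saddle point. For this answer, energies are given in electronic energy at B3LYP-D3/TZVP in the gas phase, unless something else is named, and a barrier is counted from the separate reactants, each as the data set optimised it on its own. The energies are the RGD1 data set's own, at B3LYP-D3/TZVP; the set assigned each saddle point to its reaction with a trained classifier and reports no path followed from any of them at a DFT level; bond orders and charges are ours, at B3LYP-D3(BJ)/def2-SVP on the data set's geometries. In the calculation, going from channel 1 to channel 2 lowers the barrier in electronic energy at B3LYP-D3/TZVP in the gas phase (above the separate reactants, each as the data set optimised it on its own) by 15.0 kcal/mol, from 67.4 kcal/mol to 52.4 kcal/mol. No winner is named among these channels: the data set holds further channels from this reactant that are not told here.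

Let us set the two saddle points side by side. Charges are IAO charges and bond orders are Wiberg bond orders in the IAO basis, at B3LYP-D3(BJ)/def2-SVP on the data set's geometries. Where does each saddle point stand between its two sides? The transition state is central in both channels.

Which bonds in channel 1 have come furthest? C3-H5, O1-C5 and C5-H5 are about equally far along at the transition state of channel 1. Beside these stands the bond that breaks in both channels: at the transition state of channel 1, O1-C5 is less advanced than C3-O1.

And in channel 2, how do the two new bonds compare? At the transition state of channel 2, O1-C5 and C3-O8 are about equally far along, and by length, O1-C5 at the transition state of channel 2, 1.83 Å, and C3-O8, 1.81 Å, are about the same. What of the bond that breaks? At the transition state of channel 2, O1-C5 is less advanced than C3-O1, and C3-O1 is further along than C3-O8 at the transition state of channel 2. Two of these bonds share C3. By length, C3-O8 at the transition state of channel 2, 1.81 Å, is shorter than C3-O1, 1.93 Å.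

What about the charges on the atoms that the two rings share? The calculation places a charge of 0.46 e on C5 at the transition state of channel 1, beside a charge of 0.36 e on C5 at the transition state of channel 2. For the atom that loses O1, there is a charge of 0.11 e on C3 at the transition state of channel 1, beside a charge of 0.25 e on C3 at the transition state of channel 2. Next comes a charge of -0.39 e on O1 at the transition state of channel 1, and a charge of -0.39 e on O1 at the transition state of channel 2. Each ring also holds one atom of its own, and for these two atoms the charges are a charge of 0.07 e on H5 at the transition state of channel 1 and a charge of -0.50 e on O8 at the transition state of channel 2.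

One question remains, on the two sides of each reaction. Channel 1 has two product molecules and channel 2 has one. How do the reaction energies compare? The reaction energy in electronic energy at B3LYP-D3/TZVP in the gas phase (between the molecules of the two sides, each as the data set optimised it on its own) on channel 1, -3.9 kcal/mol, is lower than that on channel 2, 3.9 kcal/mol.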